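Student: How high is the barrier of this step, when one saddle point can be quoted as so many different numbers?

Tutor: Let us start from the drawing: `[CH:5]#[N+:1][NH-:9].COC(=O)O[CH:3]=[C:2](C)C>>COC(=O)O[C@@H:3]1[NH:9][N:1]=[CH:5][C:2]1(C)C`. On the alkene, C3 carries one hydrogen and the oxygen of the carbonate group, while C2 carries two methyl groups. On the other partner, C5 carries one hydrogen and N9 carries one hydrogen, with the formal positive charge on N1 and the formal negative charge on N9. Two bonds form, C5-C2 and N9-C3, while C2-C3 drops to a single bond and C5-N1 drops from a triple to a double bond. The product holds a ring of five atoms.

As drawn, from left to right, this step is a 1,3-dipolar cycloaddition of a nitrile imine to an alkene.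

The forecaster reasoned that the carbonate oxygen on C3 pushed electron density onto C2. It expected this donor group to lower the barrier relative to a bare alkene. It also expected the two methyl groups on C2 to raise the barrier. The forecaster judged nitrile imines to be very reactive dipoles with a small distortion penalty, and it concluded that the barrier should stay moderate all the same. For the overall step, the forecaster reasoned that two new sigma bonds would replace two pi bonds. It expected the loss of alkene stabilization and the new quaternary carbon to make the step somewhat less exothermic than for a simple alkene.

Now to the calculation. What follows is electronic energy at ωB97M-V/def2-TZVP on geometries from B3LYP-D3(BJ)/def2-SVP in the gas phase, with each barrier counted from the separated molecules, wherever nothing else is named. Counted that way, the saddle point stands at an 11.5 kcal/mol barrier at ωB97M-V/def2-TZVP//B3LYP-D3(BJ)/def2-SVP in the gas phase, in electronic energy, above the separated molecules. The blind forecast of 14.0 kcal/mol for the barrier in electronic energy above the separated molecules at ωB97M-V/def2-TZVP//B3LYP-D3(BJ)/def2-SVP in the gas phase came out 2.5 kcal/mol too high.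

Now go through the kinds of energy, one at a time. Zero-point energy brings a 12.7 kcal/mol barrier at ωB97M-V/def2-TZVP//B3LYP-D3(BJ)/def2-SVP in the gas phase, in electronic energy with zero-point energy, above the separated molecules. Enthalpy comes next, with a 12.1 kcal/mol barrier at ωB97M-V/def2-TZVP//B3LYP-D3(BJ)/def2-SVP in the gas phase, in enthalpy, above the separated molecules. Free energy then gives a 24.7 kcal/mol barrier at ωB97M-V/def2-TZVP//B3LYP-D3(BJ)/def2-SVP in the gas phase, in free energy (harmonic, 1 atm), above the separated molecules. A different treatment of the low modes gives a 25.1 kcal/mol barrier at ωB97M-V/def2-TZVP//B3LYP-D3(BJ)/def2-SVP in the gas phase, in free energy (low modes after Grimme, 1 atm), above the separated molecules.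

The standard state is the reference concentration to which a free energy refers, and for a dissolved species that is unit molarity. With that reference the calculation has a 22.8 kcal/mol barrier at ωB97M-V/def2-TZVP//B3LYP-D3(BJ)/def2-SVP in the gas phase, in free energy (harmonic, 1 M), above the separated molecules. Combined with the low-mode treatment, it stands at a 23.2 kcal/mol barrier at ωB97M-V/def2-TZVP//B3LYP-D3(BJ)/def2-SVP in the gas phase, in free energy (low modes after Grimme, 1 M), above the separated molecules.

The other starting point is the minimum at the reactant end of the path. Counted from there, the saddle point lies at an 18.5 kcal/mol barrier at ωB97M-V/def2-TZVP//B3LYP-D3(BJ)/def2-SVP in the gas phase, in electronic energy, above the complex of the two partners. Free energy from that zero gives a 20.1 kcal/mol barrier at ωB97M-V/def2-TZVP//B3LYP-D3(BJ)/def2-SVP in the gas phase, in free energy (harmonic, 1 atm), above the complex of the two partners. Counted from the complex of the two partners the barrier in electronic energy at B3LYP-D3(BJ)/def2-SVP in the gas phase is 9.3 kcal/mol higher than counted from the separated molecules. The depth of the complex is no sharp number here: in a double-zeta basis close partners borrow each other's basis functions, and that lowers both the complex and the transition state by a few kcal/mol against the separated molecules.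

Where does the step lead? The two sides differ by a -71.8 kcal/mol reaction energy at ωB97M-V/def2-TZVP//B3LYP-D3(BJ)/def2-SVP in the gas phase, in electronic energy, between the separate, relaxed molecules of the two sides. The blind forecast of -48.0 kcal/mol for the reaction energy in electronic energy between the separate, relaxed molecules of the two sides at ωB97M-V/def2-TZVP//B3LYP-D3(BJ)/def2-SVP in the gas phase came out 23.8 kcal/mol too high. The path itself has a -64.8 kcal/mol reaction energy at ωB97M-V/def2-TZVP//B3LYP-D3(BJ)/def2-SVP in the gas phase, in electronic energy, between the minima at the two ends of the path. The geometry method has a -55.7 kcal/mol reaction energy at B3LYP-D3(BJ)/def2-SVP in the gas phase, in electronic energy, between the minima at the two ends of the path.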